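Student: How high is the barrier when this azide adds across the double bond of the small ring, and what does the transition state look like?

Tutor: Let me begin with what a forecaster thought on seeing nothing but the drawn structures. The forecaster pictured a cycloaddition in which the three nitrogens of the azide and the two alkene carbons would join in one go. It reasoned that bending the two alkene carbons of the three-membered ring toward their new geometry would cost the alkene next to nothing. The forecaster argued that this should bring the barrier under that of an ordinary alkene with the same azide. The chlorine on the aryl ring was thought to leave the barrier much as it would be anyway. On the two new bonds the forecaster reasoned that the nitrogen bearing the aryl group would bond more readily than the terminal nitrogen, so that its contact to carbon should be the shorter of the two. The forecaster also argued that a reaction releasing much energy over such a barrier should have an early transition state, and it expected both new bonds to be long there.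

Now to the structures themselves, and then to the calculation. For the names, partner A is `[N-:8]=[N+:5]=[N:1]c1cccc(Cl)c1`, which bears N1, N5 and N8, and partner B is `[CH:2]1=[CH:9]C1`, which bears C2 and C9. The labelled reaction is `Clc1cccc([N:1]=[N+:5]=[N-:8])c1.C1[CH:9]=[CH:2]1>>Clc1cccc([N:1]2[N:5]=[N:8][C@H:2]3C[C@@H:9]23)c1`. As drawn, N1 carries the chlorophenyl ring, N5 is the middle nitrogen and N8 is the terminal one. C9 and C2 are the two alkene carbons, and a methylene group ties them into a ring of three atoms. N1-C9 forms and N8-C2 forms, so the product holds a new ring of five atoms fused to the old ring of three. C9-C2 and N1-N5 each drop to a single bond in the drawn product.

Geometry comes next. In the optimised saddle point the reacting atoms make a ring of five atoms, and one side of it is N1-C9 measuring 2.25 Å at the transition state. The forecast of 2.20 Å for N1-C9 is 0.05 Å shorter than the calculated value and counts as a hit. The opposite side of that ring is N8-C2 measuring 2.23 Å. On this second distance, the forecast of 2.32 Å for N8-C2 is 0.09 Å longer than the calculated value and counts as a hit.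

You also asked about the height. A word on conventions: barriers are counted from the complex of the two partners; unless something else is named they are given in electronic energy, in the gas phase, at ωB97M-V/def2-TZVP//B3LYP-D3(BJ)/def2-SVP. The climb from there is a barrier in electronic energy above the complex of the two partners at ωB97M-V/def2-TZVP//B3LYP-D3(BJ)/def2-SVP in the gas phase that comes to 18.0 kcal/mol. Set against that number, the blind forecast of 11.0 kcal/mol for the barrier in electronic energy above the complex of the two partners at ωB97M-V/def2-TZVP//B3LYP-D3(BJ)/def2-SVP in the gas phase lies 7.0 kcal/mol under the calculated value.

What remains is how far the bonding has come at the saddle point. To read the following figures you need to know that bond orders are Wiberg bond orders in the IAO basis and charges are IAO charges, at B3LYP-D3(BJ)/def2-SVP. According to the computed bond orders, N1-C9 has made 24% of its change in bond order at the transition state, and N8-C2 has made 26% of its change in bond order. The bonds inside the two partners have also shifted, and the alkene shows C9-C2 with a bond order of 1.62. As to where on the path the saddle point lies, the blind forecast that the transition state would be early holds: this is an early transition state.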